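The bonds to be made in `CC[C:9]#[N+:4][CH2-:2].C[C:3](C)=[CH:8]OC(F)(F)F>>CC[C:9]1=[N:4][CH2:2][C@@H:8](OC(F)(F)F)[C:3]1(C)C` are C9-C3 and C2-C8. Of the bonds already present, C3-C8 drops to a single bond and N4-C9 drops from a triple to a double bond. C2 is the methylene end of `[CH2-:2][N+:4]#[C:9]CC`, in which C9 carries an ethyl group. In `C[C:3](C)=[CH:8]OC(F)(F)F`, C3 carries two methyl groups and C8 carries the trifluoromethoxy group through its oxygen. C9 is joined to C3 on one side and C2 to C8 on the other, so a ring closes. The product `CCC1=NC[C@@H](OC(F)(F)F)C1(C)C` holds a five-membered ring.

As drawn, from left to right, this step is a 1,3-dipolar cycloaddition of a nitrile ylide to an alkene.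

How high is the barrier to this step? From which starting point is it counted? How does the figure move between levels of theory, and between media?

Energies are given in electronic energy at ωB97M-V/def2-TZVP//B3LYP-D3(BJ)/def2-SVP in the gas phase, unless something else is named, and a barrier is counted from the separated molecules. In the calculation, the saddle point carries a barrier of 8.4 kcal/mol at ωB97M-V/def2-TZVP//B3LYP-D3(BJ)/def2-SVP in the gas phase, in electronic energy, above the separated molecules. That figure belongs to one zero. The two molecules also form a complex at the reactant end of the path, a minimum that serves as a starting point of its own. The same saddle point then carries a barrier of 13.4 kcal/mol at ωB97M-V/def2-TZVP//B3LYP-D3(BJ)/def2-SVP in the gas phase, in electronic energy, above the complex of the two partners. How far apart do the two zeros lie at the level of the optimisation? Counted from the complex of the two partners the barrier in electronic energy at B3LYP-D3(BJ)/def2-SVP in the gas phase is 7.0 kcal/mol higher than counted from the separated molecules. One caution: in a basis of this size each partner borrows the other's basis functions once the two are close, which lowers the complex and the transition state by a few kcal/mol against the separated molecules (basis-set superposition).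

The geometries stay as they are for the next question: what do other levels of theory make of them? With the saddle point and the minima on both sides kept as optimised at B3LYP-D3(BJ)/def2-SVP, the barrier in electronic energy above the separated molecules in the gas phase comes to 5.6 kcal/mol at B3LYP-D3(BJ)/def2-SVP, 9.0 kcal/mol at M06-2X/def2-TZVP, 8.2 kcal/mol at ωB97X-D/6-311+G(d,p) and 8.4 kcal/mol at ωB97M-V/def2-TZVP. Two of these levels can also be read as shifts. In electronic energy in the gas phase, the change from B3LYP-D3(BJ)/def2-SVP to M06-2X/def2-TZVP//B3LYP-D3(BJ)/def2-SVP raises the barrier, counted from the separated molecules, by 3.4 kcal/mol. Likewise, in electronic energy in the gas phase, the change from B3LYP-D3(BJ)/def2-SVP to ωB97X-D/6-311+G(d,p)//B3LYP-D3(BJ)/def2-SVP raises the barrier, counted from the separated molecules, by 2.6 kcal/mol.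

Last come the continuum media: two solvents, each in two models. The barrier, counted from the separated molecules, rises by 1.7 kcal/mol on the way from the gas phase into a conductor-like polarizable continuum model of acetonitrile, at B3LYP-D3(BJ)/def2-SVP, in electronic energy. In the second model of that solvent, the barrier, counted from the separated molecules, rises by 2.2 kcal/mol on the way from the gas phase into the SMD (solvation model based on density) continuum model of acetonitrile, at B3LYP-D3(BJ)/def2-SVP, in electronic energy. The other solvent comes next, and the barrier, counted from the separated molecules, moves by 1.0 kcal/mol, which counts as about the same, on the way from the gas phase into a conductor-like polarizable continuum model of toluene, at B3LYP-D3(BJ)/def2-SVP, in electronic energy. In its second model, the barrier, counted from the separated molecules, rises by 1.6 kcal/mol on the way from the gas phase into the SMD (solvation model based on density) continuum model of toluene, at B3LYP-D3(BJ)/def2-SVP, in electronic energy.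

Where does the step lead? The path ends with a reaction energy of -72.6 kcal/mol at ωB97M-V/def2-TZVP//B3LYP-D3(BJ)/def2-SVP in the gas phase, in electronic energy, between the minima at the two ends of the path. The calculation also shows a reaction energy of -63.0 kcal/mol at B3LYP-D3(BJ)/def2-SVP in the gas phase, in electronic energy, between the minima at the two ends of the path.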